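Start with what is drawn: `C[C:4](C)=[S+:3][O-:6].C[C:1]#[C:5]c1ccoc1>>C[C:4]1(C)[S:3][O:6][C:1](C)=[C:5]1c1ccoc1`. C4 carries two methyl groups and a double bond to S3, and S3 carries O6. On the alkyne, C1 bears a methyl group and C5 bears the furan ring. As drawn, from left to right, this step is a 1,3-dipolar cycloaddition of a sulfine (a thiocarbonyl oxide) to an alkyne. The new bonds are C4-C5 and O6-C1, and they close a five-membered ring of C4, S3, O6, C1 and C5. C4-S3 drops to a single bond, and C5-C1 ends up as the double bond of that ring.

The forecaster reasoned that the two methyl groups on C4 and the furan ring on C5 would hinder the approach of the partners. The forecaster argued that an internal alkyne would offer no small end to ease that approach. Bending the alkyne substituents away from a straight line should cost energy as well. The forecaster judged a sulfine to be a moderately reactive dipole, and it expected a barrier to match. For the overall energy, two new sigma bonds in place of pi bonding should make the step clearly exothermic. It expected the weak sulfur-oxygen single bond of the product and some lost conjugation to trim that driving force.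

For the calculation, energies are given in electronic energy at ωB97M-V/def2-TZVP//B3LYP-D3(BJ)/def2-SVP in the gas phase, unless something else is named, and a barrier is counted from the separated molecules. The calculation gives a barrier of 23.7 kcal/mol in electronic energy above the separated molecules at ωB97M-V/def2-TZVP//B3LYP-D3(BJ)/def2-SVP in the gas phase. On that height, the blind forecast of 21.0 kcal/mol for the barrier in electronic energy above the separated molecules at ωB97M-V/def2-TZVP//B3LYP-D3(BJ)/def2-SVP in the gas phase came out 2.7 kcal/mol too low.

Next along the ladder of energies stands a barrier of 24.8 kcal/mol in electronic energy with zero-point energy above the separated molecules at ωB97M-V/def2-TZVP//B3LYP-D3(BJ)/def2-SVP in the gas phase. Enthalpy brings a barrier of 24.1 kcal/mol in enthalpy above the separated molecules at ωB97M-V/def2-TZVP//B3LYP-D3(BJ)/def2-SVP in the gas phase. The free energy of activation is the enthalpy of activation minus the temperature times the entropy of activation, the quantity that goes into a rate constant. Moving to free energy gives a barrier of 39.4 kcal/mol in free energy (harmonic, 1 atm) above the separated molecules at ωB97M-V/def2-TZVP//B3LYP-D3(BJ)/def2-SVP in the gas phase. Another treatment of the low modes gives a barrier of 39.4 kcal/mol in free energy (low modes after Grimme, 1 atm) above the separated molecules at ωB97M-V/def2-TZVP//B3LYP-D3(BJ)/def2-SVP in the gas phase. The standard state is the last switch, with a barrier of 37.5 kcal/mol in free energy (harmonic, 1 M) above the separated molecules at ωB97M-V/def2-TZVP//B3LYP-D3(BJ)/def2-SVP in the gas phase. The version with the low-mode treatment stands at a barrier of 37.5 kcal/mol in free energy (low modes after Grimme, 1 M) above the separated molecules at ωB97M-V/def2-TZVP//B3LYP-D3(BJ)/def2-SVP in the gas phase.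

Now keep the geometries and change the method. Keeping the structures of the saddle point and of the minima on both sides as B3LYP-D3(BJ)/def2-SVP gave them, the barrier in electronic energy above the separated molecules in the gas phase is 13.9 kcal/mol at B3LYP-D3(BJ)/def2-SVP, 24.4 kcal/mol at B3LYP/6-31G(d), 24.8 kcal/mol at M06-2X/def2-TZVP, 27.2 kcal/mol at ωB97X-D/def2-TZVP and 23.7 kcal/mol at ωB97M-V/def2-TZVP. Taking the methods one at a time, going from B3LYP-D3(BJ)/def2-SVP to B3LYP/6-31G(d)//B3LYP-D3(BJ)/def2-SVP, in electronic energy in the gas phase, raises the barrier, counted from the separated molecules, by 10.5 kcal/mol. Likewise, going from B3LYP-D3(BJ)/def2-SVP to M06-2X/def2-TZVP//B3LYP-D3(BJ)/def2-SVP, in electronic energy in the gas phase, raises the barrier, counted from the separated molecules, by 10.9 kcal/mol. For the remaining one, going from B3LYP-D3(BJ)/def2-SVP to ωB97X-D/def2-TZVP//B3LYP-D3(BJ)/def2-SVP, in electronic energy in the gas phase, raises the barrier, counted from the separated molecules, by 13.3 kcal/mol.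

A continuum solvent comes in at the end of the survey. Going from the gas phase to a conductor-like polarizable continuum model of toluene at B3LYP-D3(BJ)/def2-SVP, in electronic energy, raises the barrier, counted from the separated molecules, by 2.3 kcal/mol, and going from the gas phase to the SMD (solvation model based on density) continuum model of toluene at B3LYP-D3(BJ)/def2-SVP, in electronic energy, raises the barrier, counted from the separated molecules, by 3.2 kcal/mol. Going from the gas phase to a conductor-like polarizable continuum model of acetonitrile at B3LYP-D3(BJ)/def2-SVP, in electronic energy, raises the barrier, counted from the separated molecules, by 4.3 kcal/mol, and going from the gas phase to the SMD (solvation model based on density) continuum model of acetonitrile at B3LYP-D3(BJ)/def2-SVP, in electronic energy, raises the barrier, counted from the separated molecules, by 4.6 kcal/mol.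

That leaves the question of where the step leads. The path ends with a -39.8 kcal/mol reaction energy in electronic energy between the minima at the two ends of the path at ωB97M-V/def2-TZVP//B3LYP-D3(BJ)/def2-SVP in the gas phase. The same two minima give a -46.0 kcal/mol reaction energy in electronic energy between the minima at the two ends of the path at B3LYP-D3(BJ)/def2-SVP in the gas phase. The two sides give a -47.4 kcal/mol reaction energy in electronic energy between the separate, relaxed molecules of the two sides at ωB97M-V/def2-TZVP//B3LYP-D3(BJ)/def2-SVP in the gas phase. The blind forecast of -37.0 kcal/mol for the reaction energy in electronic energy between the separate, relaxed molecules of the two sides at ωB97M-V/def2-TZVP//B3LYP-D3(BJ)/def2-SVP in the gas phase came out 10.4 kcal/mol too high.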